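Look at the board with me: `N(C(=O)c1ccc(-[c:5]2[n:10][n:8][c:7]([n:3][n:1]2)C)cc1)c1ncc2c(n1)nc(nc2N)N.C1C[C@H]2[CH:11]=[CH:9][C@@H]1C2>>[C@:5]12(c3ccc(C(Nc4nc5c(c(nc(n5)N)N)cn4)=O)cc3)[N:1]=[N:3][C@:7]([N:8]=[N:10]2)(C)[C@@H:11]2[C@H:9]1[C@@H]1C[C@H]2CC1`.

What was the forecaster's first thought? The forecaster thought that the electron-poor ring of the substrate would act through its two carbons C5 and C7, and that the double bond C9-C11 of the norbornene would add across them. Read left to right, the step is a cycloaddition of an alkene to a tetrazine, as far as the bicycle that still holds nitrogen. The forecaster had the drawings, the bonds that change, the method and the questions, but no number.

You can read the rest off the drawing yourself. C5 carries the aryl ring with its amide, C7 carries the methyl group, and the new bonds are C5-C9 and C7-C11. In the product C5 and C7 each hold four single bonds, C9-C11 has dropped to a single bond, and N8-N10 and N1-N3 are double bonds.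

How high should the barrier be? The forecaster reasoned that the high-lying filled orbital of the norbornene should pair well with the low empty orbital of the ring. The forecaster thought that the amido-substituted aryl group would lower that empty orbital a little. The methyl group was expected to donate slightly and add a small penalty. The forecaster argued that the attraction between the bound partners would be lost, which should raise the barrier. The forecaster judged a ring with a methyl and an aryl group to be only moderately reactive, and it inferred a figure for the barrier from that balance.

And what should the saddle point look like? The forecaster expected a slight difference between the two new bonds. It reasoned that the aryl group at C5 would stay conjugated with the ring, and that this conjugation should keep C5 planar for longer. The forecaster expected pyramidalisation to run ahead at C7, and it expected the density developing at C5 to spread into the aryl ring. The forecaster concluded that C7-C11 would be somewhat shorter and that C5-C9 would be somewhat longer.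

Now the calculation. The neural network potential OrbMol v2 supplied both energies and geometries. The potential aims to copy ωB97M-V/def2-TZVPD. A small network trained on similar steps at the potential's target DFT level corrected geometries and energies alike. Gas-phase electronic energy is meant, measured from the partners' complex.

How high is the climb? The calculation arrives at a barrier that comes to 15.2 kcal/mol. The blind forecast of 15.0 kcal/mol for the barrier came out 0.2 kcal/mol too low. The start is one located arrangement of the partners, in one conformer, which need not be the lowest.

What about the other side of the step? The product comes with an energy change of -21.9 kcal/mol between the path's two minima. In the product you also find C7-C11 of length 1.55 Å at the product end of the path and C5-C9 at 1.56 Å at the path's product end.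

Now turn to the saddle point itself. GFN2-xTB yielded the Wiberg bond orders and the charges. Begin with the norbornene part, where you read a bond order of 1.52 for C9-C11 at the saddle point. The new bonds show a bond order of 0.30 for C7-C11 and a bond order of 0.26 for C5-C9. Around C5 the ring has a bond order of 1.26 for N10-C5 and a bond order of 1.22 for C5-N1. Around C7 you find a bond order of 1.25 for C7-N8 and a bond order of 1.21 for C7-N3. Between the nitrogens stand a bond order of 1.51 for N8-N10 and a bond order of 1.56 for N1-N3.

And where has the charge gone? The substrate has taken up electron density at the saddle point, and the norbornene has given up electron density at the transition state.

Back to the distances. Take the bond at the methyl-bearing carbon, where the computed structure shows C7-C11 at 2.14 Å at the saddle. The forecast of 2.17 Å for C7-C11 ended up 0.03 Å too long. Now set the two new bonds side by side. C7-C11 in the transition structure, 2.14 Å, is shorter than C5-C9, 2.20 Å. The blind forecast of 2.25 Å for C5-C9 in the transition structure proved 0.05 Å too long.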